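I start with what is drawn. One partner is `C=CN`, with labels `N[CH:4]=[CH2:7]`. C4 carries an amino group and is double-bonded to the methylene end C7. The other partner is `C#CN`, with labels `C#[C:2][NH2:8]`. C2 is one carbon of a triple bond, and it carries the amino nitrogen N8. The far carbon of that triple bond bears only a hydrogen. The product is `C#[C:2][CH2:7][CH:4](N)[NH2:8]`. There C4 holds two amino groups, and C7 sits between C4 and C2.

Now I list the bonds. C7-C2 forms. C4-N8 forms. N8-C2 breaks. C4-C7 drops to a single bond. The reacting atoms C2, N8, C4 and C7 form a ring of four atoms at the transition state. I commit to that list and move on.

What would one expect from the structures alone? The forecaster reasoned that the amino group on C4 pushes density onto C7, so that C7 should reach out toward C2. It mistakenly thought that this attack goes to the unfavourable carbon of the triple bond, and it expected a cost from that, though in an ynamine the amino-bearing carbon is the more electrophilic one. The forecaster pictured positive charge then gathering on C4, which should draw N8 across. It mistakenly reasoned that C2 would turn anionic (attack there in fact puts the formal negative charge on the far carbon of the triple bond), which would let N8 go. The carbon-carbon bond was therefore expected to change before the new carbon-nitrogen bond. The forecaster expected one transition state but two recognisable stages. It judged that the bond making would have come a long way by the top, so the transition state should be late. The forecaster argued that a four-centre array and what it took to be a reluctant attack should make the barrier higher than that of an ordinary addition.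

Now I walk the path. I need conventions before any number. For what the bond numbers mean, the charges are IAO charges and the bond orders are of Wiberg's kind, in the IAO basis. For the energies, energies are given in electronic energy at B3LYP-D3(BJ)/def2-SVP in the gas phase, unless something else is named, and a barrier is counted from the complex of the two partners.

I go to the middle of the stretch and look at all three bonds around N8 and C7. In the calculation, 50% into the stretch of the path in which the bonds change, the electronic energy at B3LYP-D3(BJ)/def2-SVP in the gas phase stands at 44.1 kcal/mol above the complex of the two partners; C7-C2 is 1.57 Å long (bond order 0.87), C4-N8 is 2.12 Å long (0.33), N8-C2 is 1.48 Å long (0.92).

Where is the top from here? The answer is that the transition state comes at 53% of the stretch of the path in which the bonds change. On that location: the blind forecast that the transition state would be late does not hold: judged by how far the bond changes have come, the transition state is central.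

How high is the top? The path's own summit amounts to a barrier of 44.3 kcal/mol in electronic energy above the complex of the two partners at B3LYP-D3(BJ)/def2-SVP in the gas phase. A single-point energy on the same geometry yields a barrier of 46.3 kcal/mol in electronic energy above the complex of the two partners at ωB97M-V/def2-TZVP//B3LYP-D3(BJ)/def2-SVP in the gas phase. As for the height, the blind forecast of 44.0 kcal/mol for the barrier in electronic energy above the complex of the two partners at B3LYP-D3(BJ)/def2-SVP in the gas phase came out 0.3 kcal/mol too low, which counts as a hit.

Next I look past the summit. What I want to see there is where N8 stands between its two carbons. Computed there, 75% into the stretch of the path in which the bonds change, the electronic energy at B3LYP-D3(BJ)/def2-SVP in the gas phase stands at 36.8 kcal/mol above the complex of the two partners; C7-C2 is 1.53 Å long (bond order 0.96), C4-N8 is 1.57 Å long (0.84), N8-C2 is 1.62 Å long (0.70).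

Now the sequence, bond by bond. C7-C2 reaches half of its change at 18% of the stretch of the path in which the bonds change. C4-N8 reaches half of its change at 57% of that stretch. N8-C2 reaches half of its change at 79% of that stretch. Turning to the two forming bonds: the blind forecast that C7-C2 would change before C4-N8 along the path holds: along the path C7-C2 changes before C4-N8.

One question remains, the shape of the path as a whole. The forecast that the path would run in two stages holds: the path runs in two stages through a single transition state, with no minimum between them.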